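`C=C(O)[C:1](=O)[C:6](=[O:2])[N:7](C)N`

Which bonds have to be made and broken between N7, C1, C6 and O2? Look at the reaction as drawn: `C=C(O)[C:1](=O)[C:6](=[O:2])[N:7](C)N>>[O+:2]#[C-:6].C=C(O)[C:1](=O)[N:7](C)N`. In this step a carbon-nitrogen bond forms, a carbon-carbon bond breaks, a carbon-nitrogen bond breaks and a carbon-oxygen double bond becomes a triple bond; the steps of its class, steps that start from one molecule, taken from a public data set and computed anew, all share this pattern of bonds between the same elements. Of a structure only the changing bonds, and which of them have an atom in common, decide on membership; 10 non-hydrogen atoms is the largest member's size.

Now put the labels on the drawing for yourself, reading the reactant from its left end. You meet a methylene carbon doubly bonded to a carbon that bears a hydroxyl group, and that carbon is joined to C1. What does C1 carry? It is a ketone carbon with its own doubly bonded oxygen, and its remaining bond goes to C6. C6 is a carbonyl carbon as well: O2 is doubly bonded to it, and its third neighbour is N7. And N7? Besides C6, it bears a methyl group and an amino group. You are looking at two adjacent carbonyl carbons, C1 and C6, with N7 attached to C6.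

Which bonds does the step change? C1-C6 breaks and N7-C6 breaks. C6 and O2 end up as carbon monoxide, a separate molecule, with a formal negative charge on C6 and a formal positive charge on O2. The C6-O2 double bond of the reactant is a triple bond there. What is new in the other product? N7-C1 is its new bond, and C1 is now the carbon of an amide group, with N7 in the place of C6. You have one molecule on the left and two on the right. At the saddle point, C1, C6 and N7 form a ring of three atoms, and O2 lies outside it.

B3LYP-D3(BJ)/def2-SVP for energies, geometries and harmonic frequencies alike, an ideal gas at 298.15 K and 1 atm; in this class one molecule passes through the saddle point, and barriers count from the minimum at the reactant end of the path. A Gibbs free energy of activation adds to the electronic barrier the changes in zero-point energy, thermal enthalpy and, times minus the temperature, entropy. This step's barrier is 62.1 kcal/mol in electronic energy and 60.7 kcal/mol in free energy: a correction of -1.4 kcal/mol. Over 61 counted steps of the class: a median correction of -2.4 kcal/mol, -3.4 kcal/mol to -1.4 kcal/mol for four in five; this step's correction lies at the upper end of that range. For a further step of the class: its electronic barrier less 2.4 kcal/mol, margin 1.0 kcal/mol: enough in at least four of five counted steps. Applied here the rule yields 59.7 kcal/mol, the calculation 60.7 kcal/mol; that leaves 1.0 kcal/mol, which is inside the margin.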